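I write down `N/[CH:8]=[CH:2]\C[C:10](=O)[OH:12]`. Under it I write `Cc1[cH:9][c:13](C)[cH:6][nH:7]1`. Two starting molecules, nothing shared between them. I take them in turn.

The first reaction starts from the open chain. I read it from the left. An amino group sits on C8. C8 is doubly bonded to C2. Each of these two carbons carries one hydrogen. C2 is joined to a methylene carbon. The methylene carbon is joined to C10. C10 is the carbon of a carboxylic acid group: it has a double bond to one oxygen and a single bond to O12. O12 carries a hydrogen. There is no ring anywhere in the chain.

Now the whole change: `N/[CH:8]=[CH:2]\C[C:10](=O)[OH:12]>>N[CH:8]([OH:12])[CH:2]1C[C:10]1=O`. I go through the bonds. C10-C2 forms. The methylene carbon already links C2 and C10, and now the two are direct neighbours. The product holds a ring of three carbons. C10 keeps its doubly bonded oxygen, and the ring is a cyclic ketone. C10-O12 breaks. C8-O12 forms. The hydroxyl group leaves the acid carbon and ends on C8, with its hydrogen still on O12. C8-C2 drops to a single bond. At the end C8 carries four things: the amino group, the hydroxyl group, one hydrogen, and C2. What is new: a three-carbon ring and an alcohol carbon next to nitrogen. What is gone: the acid group and the carbon-carbon double bond. The reacting atoms C8, C2, C10 and O12 form a ring of four at the transition state.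

The second reaction starts from a ring of five atoms, four carbons and one nitrogen. The nitrogen is N7 and it carries a hydrogen. On one side of N7 stands C6, with one hydrogen. Next comes C13, with a methyl group. Next comes C9, with H9. The ring is completed by an unlabelled carbon with the other methyl group, joined back to N7. It is a dimethylpyrrole.

The whole change: `Cc1[cH:9][c:13](C)[cH:6][nH:7]1>>CC1=[C-:9][C@H:13](C)[CH+:6][NH:7]1`. C9-H9 breaks. C13-H9 forms. C9 and C13 are neighbours in the ring, and H9 moves one place over. In the product C13 carries four single bonds: to its methyl group, to the former H9, to C9, to C6. C9 has no hydrogen and is drawn with a negative charge. It holds a double bond to the methyl-bearing carbon next to N7. C6 is drawn with a positive charge, beside N7. N7 still has its hydrogen. What is new: a saturated carbon in the ring and two formal charges. What is gone: the unbroken run of unsaturated ring atoms.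

I set the two side by side. Each has one nitrogen, and neither nitrogen's bonds to hydrogen are touched. Each moves one group from a carbon to another carbon: a hydroxyl group in the first reaction, a single hydrogen in the second. They part in several places. The first reaction closes a ring out of a chain, the second keeps the ring it had. The first reaction's product is drawn without charges, the second's with two. The first molecule has two oxygens, the second none. For the moving atoms and the count of molecules, in the second reaction a hydrogen is among the atoms whose bonds form or break, in the first reaction none is; both start from one molecule and end as one.

The level is ωB97M-V/def2-TZVP on geometries from B3LYP-D3(BJ)/def2-SVP in the gas phase throughout; each barrier is counted from the minimum at the reactant end of the path. A frequency calculation at B3LYP-D3(BJ)/def2-SVP gives the zero-point and thermal terms; the temperature is 298.15 K. The first reaction's barrier in kcal/mol: electronic energy 82.0; with zero-point energy 79.5; enthalpy 79.1; free energy (harmonic, 1 atm) 80.7; free energy (low modes after Grimme, 1 M) 80.4. The barrier of the second reaction, kind by kind, in kcal/mol: 82.6 (electronic energy), 79.6 (with zero-point energy), 79.3 (enthalpy), 79.9 (free energy, harmonic, 1 atm), 79.8 (free energy, low modes after Grimme, 1 M). From 1 atm to 1 M neither free-energy barrier moves: in each reaction one species becomes one saddle point. Apart from the standard state, the last step moves the first reaction's barrier by about -0.3 and the second's by about -0.2 kcal/mol: the low modes' treatment after Grimme.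

With the hydroxyl shift beside the hydrogen shift, adding zero-point energy moves the first reaction's barrier by -2.5 and the second's by -3.0 kcal/mol: about the same step in both. Counting bonds to hydrogen off the drawings, I get seven in the chain and nine in the dimethylpyrrole; above 2,500 cm-1 the first reaction has seven modes in the reactant and seven at the saddle point, the second nine and eight; in both the first count equals the number of bonds to hydrogen atoms. C9-H9 breaks in the second reaction, and the modes above 2,500 cm-1 move the first reaction's barrier by +0.2 and the second's by -4.7 kcal/mol: the second reaction's part is the lower by 4.9 kcal/mol; all other modes together move the first's by -2.7 and the second's by +1.7 kcal/mol. Across pairs that set a hydrogen shift against a shift of heavy atoms, this pair's two zero-point steps are about the same; in 79 of 100 pairs of this kind the zero-point step is the lower where a hydrogen is among the atoms whose bonds form or break. Ring closure through four atoms has its own company: among the 2,894 reactions from one molecule with no hydrogen among the atoms whose bonds form or break, whose changing bonds close a ring of four, the zero-point step has a median of -1.9 and its first and last tenth at -3.3 and -0.8 kcal/mol: the first reaction's, -2.5 kcal/mol, lies between these two tenths. The carbon-to-carbon hydrogen shift has company too: -3.0 kcal/mol is the second reaction's zero-point step; the 830 reactions from one molecule, where a hydrogen goes from carbon to carbon, have a median of -3.7, with the first tenth at -5.2 and the last at -2.7 kcal/mol: it lies between the two tenths. For the chain closing to its ketone and the ring passing its hydrogen along, in electronic energy and in free energy (low modes after Grimme, 1 M) alike the two barriers lie within 1.0 kcal/mol of each other.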